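`[CH:5]#[N+:2][O-:6].COC(=O)[C:9]#[C:4]C(F)(F)F`

The bonds that have to be made are C5-C9 and O6-C4, and the step that makes them is drawn as `[CH:5]#[N+:2][O-:6].COC(=O)[C:9]#[C:4]C(F)(F)F>>COC(=O)[c:9]1[cH:5][n:2][o:6][c:4]1C(F)(F)F`. The step drawn here, read from left to right, is a 1,3-dipolar cycloaddition of a nitrile oxide to an alkyne. The left side holds two molecules. The first is the parent nitrile oxide, a chain of three heavy atoms: C5 carries one hydrogen and a triple bond to N2, N2 bears a formal positive charge, and O6 bears a formal negative charge. The second is an alkyne with its triple bond between C9 and C4; C9 carries a methyl ester group, C4 carries a trifluoromethyl group, and neither alkyne carbon has a hydrogen. The right side holds one molecule, an isoxazole with a five-membered ring. That ring runs from C9 through C5, N2, O6 and C4 and closes back on C9. The new bond C5-C9 joins the nitrile oxide carbon to the alkyne carbon with the ester group, and the new bond O6-C4 joins the oxygen to the alkyne carbon with the trifluoromethyl group. No drawn bond is lost outright. C5-N2 and C9-C4, triple bonds on the left, are both ring bonds on the right. The product has no formal charges, and its ester and trifluoromethyl groups stand on adjacent ring atoms. Only the level of the energy changes: the geometries are those of B3LYP-D3(BJ)/def2-SVP; each reaction energy is taken between the separate, relaxed molecules of the two sides; the comparison is of electronic energies in the gas phase. This step's reaction energy reads -86.8 kcal/mol at B3LYP-D3(BJ)/def2-SVP and -80.6 kcal/mol at B3LYP-D3(BJ)/def2-TZVP, a shift of +6.2 kcal/mol. Within the class, over 231 counted steps, the shift has its median at +6.5 kcal/mol; +5.4 kcal/mol to +7.7 kcal/mol holds eight of ten; this step, one of those counted, lies inside that span. For a further step in this class, the class's rule gives its reaction energy at B3LYP-D3(BJ)/def2-TZVP as the one at B3LYP-D3(BJ)/def2-SVP plus 6.5 kcal/mol, with a margin of 1.2 kcal/mol, as far as that span reaches from the median; that margin is on the change of level alone. On this step: -86.8 kcal/mol plus 6.5 kcal/mol gives -80.3 kcal/mol, where B3LYP-D3(BJ)/def2-TZVP gives -80.6 kcal/mol; the difference, 0.3 kcal/mol, is inside the margin.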